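`C[Si](C)(C)[N:7]=[N+:1]=[N-:3].C/[CH:2]=[CH:5]/C>>C[Si](C)(C)[N:7]1[N:1]=[N:3][C@H:5](C)[C@H:2]1C`

`C[Si](C)(C)[N:7]=[N+:1]=[N-:3].C/[CH:5]=[CH:2]/C#N>>C[Si](C)(C)[N:7]1[N:1]=[N:3][C@H:5](C)[C@H:2]1C#N`

One class holds both reactions shown: taken from left to right as drawn, either one is a 1,3-dipolar cycloaddition of an azide to an alkene.

The single change between the two structures lies on C2: the methyl member has a methyl group there, the cyano member a cyano group. On the left-hand side of each reaction stand two molecules: an azide, with the nitrogen chain N7, N1, N3 and a trimethylsilyl group on N7, and a trans alkene, with the double bond C2-C5 and a methyl group on C5. The azide is drawn with a formal positive charge on N1 and a formal negative charge on N3; the right-hand side carries no formal charges. On the right-hand side of each reaction stands one molecule, with a ring of five atoms: N7, N1, N3, C5 and C2. Two bonds form in both members: the new bond N7-C2 and the new bond N3-C5. N7-N1 drops to a single bond, and C2-C5 drops to a single bond. The changed group stands directly on C2 on both sides: on the left-hand side on a carbon of the alkene double bond, on the right-hand side on a ring carbon bonded to N7 and C5. C2 is itself one of the atoms whose bonds change.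

Either member's reaction energy is a difference between the separate, relaxed molecules of the two sides: right-hand side less left-hand side; gas phase and electronic energy are common to the four reaction energies; a difference of 1.0 kcal/mol or less is too close to call; above that, the lower reaction energy is the more negative or less positive one; the four numbers rest on the structures optimised at B3LYP-D3(BJ)/def2-SVP.

At B3LYP-D3(BJ)/def2-SVP the reaction energy of the methyl member is -22.1 kcal/mol and that of the cyano member -17.1 kcal/mol: the methyl member is lower in reaction energy by 5.0 kcal/mol.

The methyl member's reaction energy at ωB97M-V/def2-TZVP amounts to -25.4 kcal/mol, the cyano member's to -20.8 kcal/mol; the two differ by 4.6 kcal/mol, with the methyl member the lower.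

The difference, the cyano member's reaction energy less the methyl member's, is what a formal exchange would cost or give: the cyano member's reaction forwards together with the methyl member's backwards.

From B3LYP-D3(BJ)/def2-SVP to ωB97M-V/def2-TZVP, -3.3 kcal/mol is the shift of the methyl member's reaction energy and -3.7 kcal/mol that of the cyano member's: the difference goes from +5.0 kcal/mol to +4.6 kcal/mol, a change of 0.4 kcal/mol.

Within the class (490 counted pairs from 505 reactions), the median sizes are 2.9 kcal/mol for the shift of a reaction energy and 0.4 kcal/mol for the change of a difference; in eight pairs out of ten the change stays at 0.9 kcal/mol or less; ranking is possible at B3LYP-D3(BJ)/def2-SVP for 350 pairs: at ωB97M-V/def2-TZVP the ranking comes out the same in 297, opposite in 3, too close to call in 50; this pair was itself counted.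

If the pair is a new one of this class, carry the difference at B3LYP-D3(BJ)/def2-SVP over unchanged; eight times out of ten the difference at ωB97M-V/def2-TZVP lies within 0.9 kcal/mol of that; of the 350 ranked pairs the ranking survives in 297; the 0.4 kcal/mol of a difference compares with 2.9 kcal/mol for a reaction energy on its own: at least double; what is measured is the change of level, not the error of either level.

Carried over unchanged, this pair's difference would be off by 0.4 kcal/mol, within the 0.9 kcal/mol allowed; the ranking is the same both times: the methyl member lies lower at B3LYP-D3(BJ)/def2-SVP and at ωB97M-V/def2-TZVP.

How often such an estimate holds was counted on some computed cases of the class; for further cases it may hold less often.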